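`C/[C:3](N)=[C:5](/N)[C:2](O)=[O:1]`

Bonds to make and break here: C3-O1, C5-C3, C2-C5 and C2-O1, all in `C/[C:3](N)=[C:5](/N)[C:2](O)=[O:1]>>C[C:3]1(N)[O:1][C:2](O)=[C:5]1N`. A class here gathers steps in which the same bonds change; in this step a carbon-oxygen bond forms, a carbon-carbon single bond becomes a double bond, a carbon-carbon double bond becomes a single bond and a carbon-oxygen double bond becomes a single bond; its fellow members are steps that start from one molecule, from a public data set, recomputed here. Membership goes by the changing bonds and by which of them share an atom, not by what else the molecule bears; the largest member has 8 non-hydrogen atoms.

Note to self on the reactant: it is one open-chain molecule, a chain of four carbons with a carbon-carbon double bond between C3 and C5 and a carboxylic acid group at one end. C3 carries a methyl group and an amino group. C5 carries the second amino group and is joined to C2, the acid carbon. C2 bears O1 as its carbonyl oxygen, plus a hydroxyl group. In the drawing O1 is three bonds away from C3, counted through C2 and C5.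

Now the changes. C3-O1 is the new bond. C5-C3 drops to a single bond. C2-C5 rises to a double bond. C2-O1 drops to a single bond.

The product has a ring of C3, O1, C2 and C5, with O1 as its one oxygen, bonded to both C2 and C3. C3 is now a saturated carbon bearing the methyl group, the amino group, O1 and C5. C2 bears O1 and the hydroxyl group and is double-bonded to C5, which keeps its amino group.

Both barriers count from the minimum at the reactant end of the path, at B3LYP-D3(BJ)/def2-SVP in the gas phase, with geometries and harmonic frequencies of that level; in this class one molecule passes through the saddle point. A barrier with zero-point energy is the electronic barrier plus the change in the energy that vibrations retain at absolute zero. For this step the calculation gives 50.3 kcal/mol in electronic energy and 49.3 kcal/mol with zero-point energy: its correction is -1.0 kcal/mol. In the 108 steps counted for this class the median correction is -0.9 kcal/mol, four in five from -1.6 kcal/mol to -0.3 kcal/mol; this step's correction lies inside that range. With only the electronic barrier of a further step in hand: take off 0.9 kcal/mol, keep 0.7 kcal/mol as margin; at least four of five counted steps lay inside. For this step the median correction gives 49.4 kcal/mol, the computed barrier 49.3 kcal/mol: a gap of 0.1 kcal/mol, inside the margin.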